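Two new bonds are needed in `CS/[CH:6]=[CH:8]/[CH:7]=[CH2:4].COC(OC)[CH:2]=[O:3]>>COC(OC)[C@H:2]1[CH2:4][CH:7]=[CH:8][C@H:6](SC)[O:3]1`: C4-C2 forms between the methylene end of the diene and the carbonyl carbon of the aldehyde, and C6-O3 forms between the diene carbon that carries the methylthio group and the carbonyl oxygen. No bond breaks outright, yet the drawn structures demand a shift among the remaining ones. C2-O3 drops to a single bond. C4-C7 drops to a single bond, C8-C6 drops to a single bond, and C7-C8 rises to a double bond. Read around the new ring, the atoms run C2, C4, C7, C8, C6, O3, so the product is a six-membered ring with one oxygen atom and one carbon-carbon double bond; the dimethoxymethyl group stays on C2 and the methylthio group stays on C6. The step drawn here, read from left to right, is a hetero-Diels-Alder reaction of a diene with a heterodienophile. The saddle point of this step is exo, the dimethoxymethyl group being the reference group, and its reacting atoms form a ring of six atoms.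

How high does this saddle point stand, and what number belongs to the word barrier here? How far does that number move when the level of theory changes? Unless something else is named, barriers are counted from the separated molecules and given in electronic energy, in the gas phase, at ωB97M-V/def2-TZVP//B3LYP-D3(BJ)/def2-SVP. The calculation gives this step a barrier of 16.0 kcal/mol at ωB97M-V/def2-TZVP//B3LYP-D3(BJ)/def2-SVP in the gas phase, in electronic energy, above the separated molecules.

Now the level alone is varied, and the structures stay untouched. With the saddle point and the minima on both sides kept as optimised at B3LYP-D3(BJ)/def2-SVP, the barrier in electronic energy above the separated molecules in the gas phase comes to 9.4 kcal/mol at B3LYP-D3(BJ)/def2-SVP, 14.9 kcal/mol at B3LYP-D3(BJ)/def2-TZVP, 11.9 kcal/mol at PBE0-D3(BJ)/def2-TZVP, 13.2 kcal/mol at ωB97X-D/def2-SVP and 16.0 kcal/mol at ωB97M-V/def2-TZVP. Each of these figures can be set against the one from the level of the geometries. Within one functional, the basis set differs: from B3LYP-D3(BJ)/def2-SVP to B3LYP-D3(BJ)/def2-TZVP//B3LYP-D3(BJ)/def2-SVP the barrier, counted from the separated molecules, rises by 5.5 kcal/mol; both barriers are in electronic energy in the gas phase. With the functional changed as well, from B3LYP-D3(BJ)/def2-SVP to PBE0-D3(BJ)/def2-TZVP//B3LYP-D3(BJ)/def2-SVP the barrier, counted from the separated molecules, rises by 2.5 kcal/mol; both barriers are in electronic energy in the gas phase. With the basis set kept and the functional changed, from B3LYP-D3(BJ)/def2-SVP to ωB97X-D/def2-SVP//B3LYP-D3(BJ)/def2-SVP the barrier, counted from the separated molecules, rises by 3.8 kcal/mol; both barriers are in electronic energy in the gas phase.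

There remains the question of where the step leads. The path closes with a reaction energy of -22.2 kcal/mol at B3LYP-D3(BJ)/def2-SVP in the gas phase, in electronic energy, between the minima at the two ends of the path. The step also has a reaction energy of -25.8 kcal/mol at ωB97M-V/def2-TZVP//B3LYP-D3(BJ)/def2-SVP in the gas phase, in electronic energy, between the minima at the two ends of the path.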